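`F[C:2]([CH:7]=[CH2:4])=[CH2:6].C[C:1](C=O)=[CH2:9]`

How far does the barrier of this step differ from one level of theory to the next?

Begin with the ring of atoms in which the bonds change. At the saddle point it holds six atoms: going round, C1, C4, C7, C2, C6 and C9. Four of them come from one molecule and two from the other, as the drawn step shows: `F[C:2]([CH:7]=[CH2:4])=[CH2:6].C[C:1](C=O)=[CH2:9]>>C[C@@:1]1(C=O)[CH2:4][CH:7]=[C:2](F)[CH2:6][CH2:9]1`

The step drawn here, read from left to right, is a Diels-Alder reaction.

Read the left side atom by atom. In the molecule with fluorine, C2 carries the fluorine atom and has its double bond to C6, while C7 has its double bond to C4. In the other molecule, C1 carries a methyl group and the formyl group and has its double bond to C9. C4-C1 forms and C6-C9 forms, closing a six-membered ring in the product. C4-C7, C2-C6 and C1-C9 each drop to a single bond, and C7-C2 rises to a double bond.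

The saddle point and the minima on both sides were optimised at B3LYP-D3(BJ)/def2-SVP, and this saddle point has the exo shape. Every other level here is a single point on those geometries. What does going to each of those levels do to the barrier, and what value does each level give?

Unless the sentence names something else, read every energy as electronic energy at B3LYP-D3(BJ)/def2-SVP in the gas phase and every barrier as measured from the separated molecules.

Take the shifts one level at a time. For the first single point, in electronic energy in the gas phase, the change from B3LYP-D3(BJ)/def2-SVP to M06-2X/6-31G(d)//B3LYP-D3(BJ)/def2-SVP raises the barrier, counted from the separated molecules, by 2.9 kcal/mol. Next, in electronic energy in the gas phase, the change from B3LYP-D3(BJ)/def2-SVP to PBE0-D3(BJ)/def2-TZVP//B3LYP-D3(BJ)/def2-SVP moves the barrier, counted from the separated molecules, by 0.6 kcal/mol: the two values count as about the same. The last two levels share a functional and differ in basis set. For the first of this pair, in electronic energy in the gas phase, the change from B3LYP-D3(BJ)/def2-SVP to ωB97X-D/def2-SVP//B3LYP-D3(BJ)/def2-SVP raises the barrier, counted from the separated molecules, by 3.7 kcal/mol. For the second, in electronic energy in the gas phase, the change from B3LYP-D3(BJ)/def2-SVP to ωB97X-D/6-311+G(d,p)//B3LYP-D3(BJ)/def2-SVP raises the barrier, counted from the separated molecules, by 5.3 kcal/mol.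

Now the barriers themselves, in the same sequence. For the level of the geometry, the calculation gives a barrier that comes to 13.5 kcal/mol above the separated molecules, in electronic energy at B3LYP-D3(BJ)/def2-SVP in the gas phase. The first single point brings a barrier that comes to 16.4 kcal/mol above the separated molecules, in electronic energy at M06-2X/6-31G(d)//B3LYP-D3(BJ)/def2-SVP in the gas phase. Then comes a barrier that comes to 14.1 kcal/mol above the separated molecules, in electronic energy at PBE0-D3(BJ)/def2-TZVP//B3LYP-D3(BJ)/def2-SVP in the gas phase. The pair with the shared functional opens with a barrier that comes to 17.2 kcal/mol above the separated molecules, in electronic energy at ωB97X-D/def2-SVP//B3LYP-D3(BJ)/def2-SVP in the gas phase. Its second member brings a barrier that comes to 18.8 kcal/mol above the separated molecules, in electronic energy at ωB97X-D/6-311+G(d,p)//B3LYP-D3(BJ)/def2-SVP in the gas phase.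

What about the far end of the path, with the product formed? For the level of the geometry, the step has a reaction energy of -42.1 kcal/mol between the separate, relaxed molecules of the two sides, in electronic energy at B3LYP-D3(BJ)/def2-SVP in the gas phase. The first single point brings a reaction energy of -48.4 kcal/mol between the separate, relaxed molecules of the two sides, in electronic energy at M06-2X/6-31G(d)//B3LYP-D3(BJ)/def2-SVP in the gas phase. Then comes a reaction energy of -46.3 kcal/mol between the separate, relaxed molecules of the two sides, in electronic energy at PBE0-D3(BJ)/def2-TZVP//B3LYP-D3(BJ)/def2-SVP in the gas phase. The pair with the shared functional opens with a reaction energy of -50.3 kcal/mol between the separate, relaxed molecules of the two sides, in electronic energy at ωB97X-D/def2-SVP//B3LYP-D3(BJ)/def2-SVP in the gas phase. Its second member brings a reaction energy of -45.0 kcal/mol between the separate, relaxed molecules of the two sides, in electronic energy at ωB97X-D/6-311+G(d,p)//B3LYP-D3(BJ)/def2-SVP in the gas phase.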